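In `C[N:10]1[C:9](=[O:2])[C:1](=[O:5])[CH:6]=[C:4]1c1cccnc1>>C/[N:10]=[C:4](\c1cccnc1)[CH:6]=[C:1]=[O:5].[C-:9]#[O+:2]`, do N10-C9 and C9-C1 both break, and which bonds are made in their place?

As drawn, from left to right, this step is a loss of carbon monoxide from a pyrrole-2,3-dione to an imidoylketene.

Both N10-C9 and C9-C1 break, and no two atoms that stand apart in the reactant are newly joined on the product side. The reactant `C[N:10]1[C:9](=[O:2])[C:1](=[O:5])[CH:6]=[C:4]1c1cccnc1` is a five-membered ring of one nitrogen and four carbons. In it, N10 is bonded to C9 and C4, C9 and C1 are neighbouring carbonyl carbons, with O2 on C9 and O5 on C1, and C6 is doubly bonded to C4. N10 carries a methyl group, C6 one hydrogen, and C4 a pyridine ring, bonded through the ring carbon one atom removed from the ring nitrogen.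

Two molecules stand on the product side. One is the open chain `C/[N:10]=[C:4](/[CH:6]=[C:1]=[O:5])c1cccnc1`, in which N10-C4 rises to a double bond, C6-C4 drops to a single bond and C1-C6 rises to a double bond. C1 is bonded to C6 and O5 alone, by a double bond to each. The other is carbon monoxide, `[C-:9]#[O+:2]`, made of C9 and O2 alone: C9-O2 rises to a triple bond, with a formal negative charge on C9 and a formal positive charge on O2.

The comparison is of electronic energies in the gas phase; reaction energies are differences between the separate, relaxed molecules of the two sides; one set of geometries, optimised at B3LYP-D3(BJ)/def2-SVP, serves both levels.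

This step's reaction energy is 37.9 kcal/mol at B3LYP/def2-SVP and 41.3 kcal/mol at B3LYP-D3(BJ)/def2-SVP: the reaction energy shifts by +3.4 kcal/mol.

In this class, with 226 steps counted, the median shift is +3.9 kcal/mol, with eight of ten between +3.4 kcal/mol and +4.2 kcal/mol; this step is among those counted and lies at the lower end of that span.

On a further step of the class, the class's rule gives its reaction energy at B3LYP-D3(BJ)/def2-SVP as the one at B3LYP/def2-SVP plus 3.9 kcal/mol; the margin is 0.5 kcal/mol, as far as that span reaches from the median; the margin tells how well the one level can stand in for the other in this class, not how accurate either is.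

Applied to this step, the rule turns 37.9 kcal/mol into 41.8 kcal/mol (plus 3.9 kcal/mol); at B3LYP-D3(BJ)/def2-SVP the calculation gives 41.3 kcal/mol; 0.5 kcal/mol apart, inside the margin. With the geometries unchanged, a better level, ωB97M-V/def2-TZVP, gives this step a reaction energy of +30.5 kcal/mol.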